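Notes to self on the rearrangement of `C/[CH:5]=[CH:8]\[CH2:6][O:1]/[CH:2]=[CH:4]/c1ccncc1` to `C[C@@H:5]([CH:8]=[CH2:6])[C@H:4](c1ccncc1)[CH:2]=[O:1]`.

Bond bookkeeping to start. C4-C5 forms. O1-C6 breaks. Those are the only two sigma changes; the remaining four are shifts of bond order around the same set of atoms. C2-O1 rises to a double bond, which gives the aldehyde of the product. C6-C8 rises to a double bond, which gives the terminal vinyl group. C4-C2 drops to a single bond, and C8-C5 drops to a single bond. Walking round the reacting atoms: O1, C2, C4, C5, C8, C6 and back to O1. At the transition state these atoms form a ring of six, and its shape is a chair. C4 carries the pyridyl ring and C5 carries the methyl group, and both become stereocentres in `C=C[C@H](C)[C@@H](C=O)c1ccncc1`.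

Questions I want answered as I walk the path. Do the making of the carbon-carbon bond and the breaking of the carbon-oxygen bond go together, or one after the other? Where on the path does the transition state sit? How high is the barrier?

Conventions, so I don't have to look them up again: the charges are IAO charges and the bond orders are of Wiberg's kind, in the IAO basis. Also, energies are given in electronic energy at B3LYP-D3(BJ)/def2-SVP in the gas phase, unless something else is named, and a barrier is counted from the minimum at the reactant end of the path.

Now the walk from the reactant end. The thing to look at on the way up is the pair of sigma bonds: how long each one is and what bond order it has. In the calculation, 26% into the stretch of the path in which the bonds change, the electronic energy at B3LYP-D3(BJ)/def2-SVP in the gas phase stands at 22.8 kcal/mol above the minimum at the reactant end of the path; C4-C5 is 2.59 Å long (bond order 0.13), O1-C6 is 1.85 Å long (0.54).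

Next question: where is the top? Here the transition state comes at 40% of the stretch of the path in which the bonds change. The height of that top comes out as a 24.6 kcal/mol barrier in electronic energy above the minimum at the reactant end of the path at B3LYP-D3(BJ)/def2-SVP in the gas phase. A single-point energy on the same geometries yields a 30.4 kcal/mol barrier in electronic energy above the minimum at the reactant end of the path at ωB97M-V/def2-TZVP//B3LYP-D3(BJ)/def2-SVP in the gas phase.

At the top itself the same two bonds are worth asking about again. Which of them has come further there? The computed bond orders say that O1-C6 is further along than C4-C5 at the transition state.

Does that hold for the whole path or only for the saddle point? Over the whole stretch, along the path C4-C5 lags behind O1-C6. To pin this to positions, O1-C6 reaches half of its change at 32% of the stretch of the path in which the bonds change, and C4-C5 reaches half of its change at 61% of that stretch. And are there separate stages in this? According to the calculation, along the path the bonds change in one stage.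

Finally the product end. What to check there is whether the new carbon-carbon distance already looks like that of a single bond, and how much is left between the oxygen and its old methylene partner. Near the end of the stretch, 97% into the stretch of the path in which the bonds change, the electronic energy at B3LYP-D3(BJ)/def2-SVP in the gas phase stands at 3.1 kcal/mol above the minimum at the reactant end of the path; C4-C5 is 1.73 Å long (bond order 0.83), O1-C6 is 2.53 Å long (0.03).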